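I start with the drawing: `COc1cccc([C:4]([O:9][CH2:6][CH:7]=[CH2:3])=[CH2:2])c1>>COc1cccc([C:4](=[O:9])[CH2:2][CH2:3][CH:7]=[CH2:6])c1`. C4 carries the aryl ring, and that ring has a methoxy group meta to C4. C4 also holds O9 and is double-bonded to the methylene C2. O9 is bound to the methylene C6. C6 is bonded to C7, and C7 is double-bonded to the terminal methylene C3. Only hydrogens sit on C6, C7 and C3.

Now I commit to the changes. C2-C3 forms. O9-C6 breaks. C4-O9 rises to a double bond and C6-C7 rises to a double bond. C2-C4 drops to a single bond and C7-C3 drops to a single bond. As drawn, from left to right, this step is a Claisen-type [3,3]-sigmatropic rearrangement of an allyl vinyl or allyl aryl ether, sulfide or amine. In the calculation the reacting atoms form a ring of six atoms at the saddle point, and that ring is a chair.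

What should the structures promise? The forecaster reasoned that the aryl ring on C4 would stabilize the partial positive character developing there as O9-C6 loosens. It expected the meta methoxy group to do little to the barrier. The unsubstituted allyl part was thought to add no push of its own. The forecaster expected a barrier somewhat below that of a bare allyl vinyl ether.

On the reaction energy the forecaster reasoned that trading a carbon-oxygen single bond and a carbon-carbon double bond for a carbon-oxygen double bond and a carbon-carbon single bond should pay strongly. It thought the ketone's conjugation with the aryl ring would add to that gain. It thought the styrene-like conjugation of the reactant would offset part of it. The forecaster expected a clearly downhill step.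

I need a convention for the energies. Unless the sentence names something else, read every energy as electronic energy at ωB97M-V/def2-TZVP on geometries from B3LYP-D3(BJ)/def2-SVP in the gas phase and every barrier as measured from the reactant at its lowest located minimum. The calculation arrives at a 29.5 kcal/mol barrier above the reactant at its lowest located minimum, in electronic energy at ωB97M-V/def2-TZVP//B3LYP-D3(BJ)/def2-SVP in the gas phase. The blind forecast of 27.0 kcal/mol for the barrier in electronic energy above the reactant at its lowest located minimum at ωB97M-V/def2-TZVP//B3LYP-D3(BJ)/def2-SVP in the gas phase turned out 2.5 kcal/mol too low.

I have a second zero to check: the minimum at the reactant end of the path. That zero gives a 27.2 kcal/mol barrier above the minimum at the reactant end of the path, in electronic energy at ωB97M-V/def2-TZVP//B3LYP-D3(BJ)/def2-SVP in the gas phase.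

Next I keep the same geometries and change the level. With the saddle point and the minima on both sides kept as optimised at B3LYP-D3(BJ)/def2-SVP, the barrier in electronic energy above the reactant at its lowest located minimum in the gas phase comes to 24.4 kcal/mol at B3LYP-D3(BJ)/def2-SVP, 28.7 kcal/mol at M06-2X/6-31G(d), 30.0 kcal/mol at M06-2X/def2-TZVP and 29.5 kcal/mol at ωB97M-V/def2-TZVP. Two shifts against the geometry's own level come next. Going from B3LYP-D3(BJ)/def2-SVP to M06-2X/6-31G(d)//B3LYP-D3(BJ)/def2-SVP, in electronic energy in the gas phase, raises the barrier, counted from the reactant at its lowest located minimum, by 4.3 kcal/mol. Going from B3LYP-D3(BJ)/def2-SVP to M06-2X/def2-TZVP//B3LYP-D3(BJ)/def2-SVP, in electronic energy in the gas phase, raises the barrier, counted from the reactant at its lowest located minimum, by 5.6 kcal/mol.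

The medium is my last variation on the barrier. At B3LYP-D3(BJ)/def2-SVP, in electronic energy, a conductor-like polarizable continuum model of acetonitrile in place of the gas phase moves the barrier, counted from the reactant at its lowest located minimum, by 1.0 kcal/mol: the two values count as about the same. At B3LYP-D3(BJ)/def2-SVP, in electronic energy, the SMD (solvation model based on density) continuum model of acetonitrile in place of the gas phase moves the barrier, counted from the reactant at its lowest located minimum, by 1.0 kcal/mol: the two values count as about the same. I change the solvent now. At B3LYP-D3(BJ)/def2-SVP, in electronic energy, a conductor-like polarizable continuum model of toluene in place of the gas phase moves the barrier, counted from the reactant at its lowest located minimum, by 0.5 kcal/mol: the two values count as about the same. One more swap of model settles this part for me. At B3LYP-D3(BJ)/def2-SVP, in electronic energy, the SMD (solvation model based on density) continuum model of toluene in place of the gas phase moves the barrier, counted from the reactant at its lowest located minimum, by 0.6 kcal/mol: the two values count as about the same.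

Where does the step lead? The path ends with a reaction energy that comes to -22.3 kcal/mol between the minima at the two ends of the path, in electronic energy at ωB97M-V/def2-TZVP//B3LYP-D3(BJ)/def2-SVP in the gas phase. The geometry's own level has a reaction energy that comes to -22.5 kcal/mol between the minima at the two ends of the path, in electronic energy at B3LYP-D3(BJ)/def2-SVP in the gas phase. My final count is a reaction energy that comes to -21.7 kcal/mol between the reactant and the product, each at its lowest located minimum, in electronic energy at ωB97M-V/def2-TZVP//B3LYP-D3(BJ)/def2-SVP in the gas phase. The blind forecast of -22.0 kcal/mol for the reaction energy in electronic energy between the reactant and the product, each at its lowest located minimum at ωB97M-V/def2-TZVP//B3LYP-D3(BJ)/def2-SVP in the gas phase turned out 0.3 kcal/mol too low, which counts as a hit.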